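Note to self: one saddle point, three levels. The step as drawn: `C1CC1[N+:6](=[CH2:3])[O-:7].FC(F)(F)[CH:9]=[CH2:8]>>FC(F)(F)[C@H:9]1[CH2:3][N:6](C2CC2)[O:7][CH2:8]1`. On the left, N6 carries the cyclopropyl ring, a formal positive charge, the oxygen O7 with its formal negative charge, and a double bond to the methylene end C3. On the alkene, the trifluoromethyl group sits on C9, which also keeps one hydrogen, and its neighbour C8 is a bare methylene end. As drawn, from left to right, this step is a 1,3-dipolar cycloaddition of a nitrone to an alkene. Two bonds form: C3-C9 and O7-C8. The C3-N6 double bond drops to a single bond, and C9-C8 drops to a single bond too. The product as drawn is a five-membered ring running N6, O7, C8, C9, C3, with the formal charges gone. The cyclopropyl ring stays on N6 and the trifluoromethyl group stays on C9, now a stereocentre. The transition state is endo, and its reacting atoms form a ring of five atoms.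

The saddle point and the minima on both sides were optimised at B3LYP-D3(BJ)/def2-SVP, and every other level below is a single point on those geometries. Open questions: how high is the saddle point above the separated molecules, how much energy does the whole step release, and how far do those two numbers differ at the other levels?

Unless something else is named, barriers are counted from the separated molecules and given in electronic energy, in the gas phase, at B3LYP-D3(BJ)/def2-SVP. Starting point: the calculation gives a barrier of 4.0 kcal/mol at B3LYP-D3(BJ)/def2-SVP in the gas phase, in electronic energy, above the separated molecules. The whole step comes out with a reaction energy of -33.7 kcal/mol at B3LYP-D3(BJ)/def2-SVP in the gas phase, in electronic energy, between the separate, relaxed molecules of the two sides.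

Next level: the basis set stays and the functional changes. On those geometries the saddle point stands at a barrier of 2.5 kcal/mol at PBE0-D3(BJ)/def2-SVP//B3LYP-D3(BJ)/def2-SVP in the gas phase, in electronic energy, above the separated molecules. For the whole step there is a reaction energy of -41.1 kcal/mol at PBE0-D3(BJ)/def2-SVP//B3LYP-D3(BJ)/def2-SVP in the gas phase, in electronic energy, between the separate, relaxed molecules of the two sides. Going from B3LYP-D3(BJ)/def2-SVP to PBE0-D3(BJ)/def2-SVP//B3LYP-D3(BJ)/def2-SVP, in electronic energy in the gas phase, lowers the barrier, counted from the separated molecules, by 1.5 kcal/mol.

Last level: functional and basis set both change. On the same geometries the saddle point stands at a barrier of 9.5 kcal/mol at ωB97X-D/6-311+G(d,p)//B3LYP-D3(BJ)/def2-SVP in the gas phase, in electronic energy, above the separated molecules. The whole step comes with a reaction energy of -35.6 kcal/mol at ωB97X-D/6-311+G(d,p)//B3LYP-D3(BJ)/def2-SVP in the gas phase, in electronic energy, between the separate, relaxed molecules of the two sides. Going from B3LYP-D3(BJ)/def2-SVP to ωB97X-D/6-311+G(d,p)//B3LYP-D3(BJ)/def2-SVP, in electronic energy in the gas phase, raises the barrier, counted from the separated molecules, by 5.5 kcal/mol.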